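`CCC[C:5](=[CH2:2])[CH2:7][Se@:3](C)=[O:9]`

C2-O9 has to form and C7-Se3 has to break, in the reaction as drawn: `CCC[C:5](=[CH2:2])[CH2:7][Se@:3](C)=[O:9]>>CCC[C:5]([CH2:2][O:9][Se:3]C)=[CH2:7]`. The step drawn here, read from left to right, is a [2,3]-sigmatropic rearrangement of an allylic sulfoxide or selenoxide (the Mislow-Evans type).

Take the reactant, `[CH2:2]=[C:5](CCC)[CH2:7][Se@:3](C)=[O:9]`, atom by atom. Se3 carries three things as drawn: a methyl group, the oxygen O9 on a double bond, and the methylene carbon C7. Se3 is also drawn as a stereocentre. C7 is joined to C5, and C5 carries two further groups: a propyl chain and the methylene end C2, tied to it by the drawn double bond. That gives a three-carbon unit, C2, C5 and C7, with selenium on one end and nothing but hydrogens on the other.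

Now the product, `[CH2:7]=[C:5](CCC)[CH2:2][O:9][Se:3]C`. Here C2 carries O9, O9 carries Se3, and Se3 still carries its methyl group. The stereocentre mark on selenium is gone from the drawing. C7 has become the methylene end, doubly bonded to C5, and it has parted from selenium. The propyl chain sits on C5 in both structures.

The bookkeeping is short. C2-O9 forms, and C7-Se3 breaks. One bond forms and one breaks, and three more change their order to keep the valences right. C5-C7 rises to a double bond. C2-C5 drops to a single bond. Se3-O9 drops to a single bond as well. The three-carbon unit therefore ends up with its double bond moved over by one position, and it holds the heteroatom on the opposite end: selenium on C7 in the reactant, oxygen on C2 in the product.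

As for what sits at the reacting atoms, C2 and C7 each bear two hydrogens on both sides of the arrow. C5 is the one substituted carbon of the unit, and its substituent is the propyl chain. Se3 bears the methyl group. O9 bears nothing beyond selenium in the reactant. At the saddle point the reacting atoms C2, C5, C7, Se3 and O9 form a ring of five atoms.

Counted from the minimum at the reactant end of the path, the energies are electronic, at B3LYP-D3(BJ)/def2-SVP in the gas phase; how far a bond has come is measured by the share made of its change in Wiberg bond order from end to end of the path. 8.7 kcal/mol is the barrier, -19.2 kcal/mol the reaction energy. The saddle point has C2-O9 at 2.15 Å (bond order 0.32) and C7-Se3 at 2.52 Å (bond order 0.41). On the mean the two forming and breaking bonds have come 39% of their way at the saddle point; the 96 steps of its class computed alike show a median of 45%, eight of ten between 39% and 49%: this step lies at the lower edge of that span, within a point of its end. These steps split at their median reaction energy, -10.2 kcal/mol: the more downhill half has its saddle points at a median of 43%, the other half at 47%: in this class the bonds have come less far at the saddle points of the more downhill steps; this step is of the more downhill half. Three classes, computed alike and ordered by their median reaction energies, each with that median and, behind it, the median of how far the bonds have come at its saddle points: 112 steps of the kind an addition of a singlet carbene to an alkyne (a cyclopropene forms): -65.7 kcal/mol, 25%; this step's own class, 96 steps: -10.2 kcal/mol, 45%; 624 steps of the kind a [1,5]-sigmatropic hydrogen shift: -1.7 kcal/mol, 49%. A next step of this step's class has 6 points to allow for around the class's median: eight of ten or more of its steps keep within that; less far the more downhill that next step is. With the geometries unchanged, a better level, ωB97M-V/def2-TZVP, gives this step a barrier of 16.7 kcal/mol. At ωB97M-V/def2-TZVP the median reaction energy for this step's class would be about -1 kcal/mol in place of -10.2 kcal/mol.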